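Notes on this step, drawn as `C1CC[C@]2([C@@H](CC[C@](C)([C@@H]2Cc2[c:1]c(OC[CH:2]=[CH2:4])cc(c2)O)O)C1(C)C)C>>[C@@]12(C)[C@@H](Cc3[c:1]4c(OC[CH:2][CH2:4]4)cc(c3)O)[C@@](CC[C@H]1C(C)(CCC2)C)(O)C`. C1 is the ring carbon with the unpaired electron. One ring neighbour of C1 carries the allyloxy oxygen, and the other carries the methylene linked to the saturated bicyclic part. The hydroxy group stands on the ring carbon opposite C1. In the allyl group, C4 is the terminal methylene carbon, and C2 is the neighbouring carbon with one hydrogen, attached to the methylene on oxygen.

In kind, the step is an attack of an aryl radical on an allyl group that makes a six-membered ring.

Reading the two sides against each other: C4-C1 forms, and nothing is drawn as breaking. C4-C2 drops to a single bond, and the product carries its unpaired electron on C2. The product also has a new ring holding the oxygen, and that ring is six-membered.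

Open questions: how far apart are C4 and C1 at the saddle point? How much has the allyl double bond stretched there? How large is the barrier, and where does the step finish?

Take the allyl double bond: the optimised structures have a C4-C2 distance of 1.32 Å at the reactant end, then C4-C2 measuring 1.35 Å at the transition state and C4-C2 measuring 1.48 Å at the product end. The new bond shows a C4-C1 separation of 2.33 Å in the transition state and C4-C1 measuring 1.52 Å at the path's end.

Now the energies. For these, gas-phase electronic energy is meant, measured from the reactant-side minimum. OrbMol v2 (a neural network potential) supplied both energies and geometries. The calculation puts the ring closure at a barrier of 8.6 kcal/mol. And the finish? The step comes with a -34.3 kcal/mol reaction energy, between the two end minima. A single initial conformer lies behind the barrier. The potential was built to copy ωB97M-V/def2-TZVPD.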